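I have this step, `Fc1c(cc2c(c1)C(=O)[C@@H](CN2CC)[C@](OCC(F)(F)F)([O-:8])[NH2+:6]CCC)N1CCNCC1.[nH:5]1[c:2](cccc1)=[O:3]>>C([NH:6][C@@]([C@H]1C(=O)c2cc(c(N3CCNCC3)cc2N(CC)C1)F)(OCC(F)(F)F)[OH:8])CC.c1[n:5][c:2]([OH:3])ccc1`: how high is its barrier, and where do the two moving protons sit at the saddle point?

The forecaster's first thought on seeing these structures was that the charge-separated adduct should be a high-energy species in the gas phase. Only its internal field and its contacts to the pyridone would stabilize those charges. The forecaster reasoned that O8 should remain a strong base despite the trifluoroethoxy group. The forecaster thought that N6 should remain a strong acid because it sits on a carbon bearing two oxygens. The forecaster argued that neutralizing the charges should release a great deal of energy. The forecaster pictured a shallow well for the reactants and fixed its barrier on those grounds.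

For the lengths, the forecaster reasoned that the alkoxide oxygen should be the strongest base present and that the pyridone nitrogen proton should be fairly acidic. It expected H5 to sit close to O8 at the saddle. The forecaster thought that the resulting pyridone-anion character should make O3 more basic and pull H6 away from N6. It expected H6 to sit farther from O3 than H5 from O8.

Let us now read the drawing with care. In the substrate N6 bears H6 and a positive charge, and O8 bears a negative charge on the same carbon. In the pyridone H5 sits on N5, and O3 is double-bonded to C2. In the products the former H5 sits on O8 and the former H6 sits on O3. So two bonds form, O8-H5 and H6-O3, and two break, N6-H6 and N5-H5.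

The drawing shows a proton relay via 2-pyridone that turns a zwitterionic tetrahedral adduct into the neutral form.

The origin of the geometries and energies is a neural network potential named OrbMol v2.

The zero is the minimum at the start of the path, in gas-phase free energy (low modes after Grimme, at 298 K and 1 atm), unless said otherwise; at the start of the path the molecules lie together as one complex.

Now to your first question. The computation shows a barrier that comes to 2.1 kcal/mol. The blind guess of 2.0 kcal/mol for the barrier came out 0.1 kcal/mol too low. The path started from a single starting conformer.

Your second question needs each proton in turn, so take H5. The reactant has N5-H5 at 1.05 Å at the path's start, and the product has O8-H5 measuring 1.00 Å at the path's end. The optimised transition state shows N5-H5 measuring 1.38 Å at the transition state and O8-H5 at 1.13 Å at the saddle. The forecast of 1.20 Å for O8-H5 turned out 0.07 Å too long.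

Lengths are one description of that picture, and bond orders are another. The Wiberg bond orders were computed with GFN2-xTB. The saddle point has a bond order of 0.54 for O8-H5 at the saddle point and a bond order of 0.33 for N5-H5.

Now look at the other proton, H6, in the same picture. Here the computation returns a bond order of 0.68 for N6-H6 and a bond order of 0.21 for H6-O3. The pyridone's own carbon-oxygen bond appears there too, with a bond order of 1.39 for O3-C2.

Last come the distances for H6. In the reactant H6 sits on N6, with N6-H6 at 1.05 Å at the path's start, and the product has H6-O3 measuring 1.01 Å at the product end of the path. The saddle point shows N6-H6 of length 1.11 Å at the saddle and H6-O3 at 1.46 Å in the transition structure. The guess of 1.35 Å for H6-O3 ended up 0.11 Å too short. The potential was built to copy ωB97M-V with def2-TZVPD. The energy of the saddle point was lowered by three tenths of a kcal/mol, to match DFT on related steps.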